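Note to self on a blind forecast for one step. The forecaster could see the drawn structures, the list of bonds that change, the level and the medium. It could see no energy, no length and no bond order.

The reaction as drawn is `[H]/N=C(\C[C:7]#[N:9])[CH2:2][NH2:6]>>[H]/N=C(C/[CH:7]=[N:9]/[H])/[CH:2]=[N:6]\[H]`. The reactant is `[H]/N=C(/[CH2:2][NH2:6])C[C:7]#[N:9]` and the product is `[H]/[N:6]=[CH:2]\C(C/[CH:7]=[N:9]/[H])=N\[H]`, one molecule on each side. Reading the labels: C2 is the carbon that bears H2 and the amino nitrogen N6, and N6 bears H6. C7 and N9 are the carbon and nitrogen of the cyano group. Between the two pictures C2-H2 breaks and C7-H2 forms. Likewise N6-H6 breaks and N9-H6 forms. C2-N6 rises to a double bond. The triple bond of the cyano group is drawn as a double bond in the product. The six reacting atoms make a ring of six at the transition state.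

Now the forecaster's reasoning. The forecaster pictured both hydrogens being handed over in one stroke through a cyclic arrangement. It reasoned that the linear cyano group would have to bend a good deal for this. It thought that breaking a carbon-hydrogen and a nitrogen-hydrogen bond at once should be costly. The forecaster judged the cyano carbon a reluctant acceptor for H2, and it judged the bond from C2 to H2 only weakly activated by its neighbours. From all this it expected a high barrier. The forecaster argued that the gain at the cyano end and the cost at the amine end should roughly balance, so it expected a central transition state. For the lengths, the forecaster reasoned that hydrogen transfers between carbons are the slow ones, so it expected the new bond from C7 to H2 to be long at the saddle point. It expected the bond from N6 to H6 to be stretched only moderately.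

Next, what the calculation gives, geometry to begin with. The saddle point shows 1.31 Å for C7-H2 and 1.24 Å for N9-H6 and 1.37 Å for C2-H2 and 1.50 Å for N6-H6 at the transition state.

For how much bonding sits in those distances I need a convention: by bond order is meant the Wiberg bond order in the IAO basis, by charge the IAO charge, at B3LYP-D3(BJ)/def2-SVP on the data set's geometries. The two new bonds appear as C7-H2 with a bond order of 0.48 at the transition state and N9-H6 with a bond order of 0.57. The two bonds that break appear as C2-H2 with a bond order of 0.43 and N6-H6 with a bond order of 0.34. The heavy-atom pairs show C2-N6 with a bond order of 1.40 and C7-N9 with a bond order of 2.23. On the pair that shares H2: at the transition state, C2-H2 and C7-H2 are about equally far along. On the pair that shares H6: N6-H6 and N9-H6 are about equally far along at the transition state. Over all four: the four forming and breaking bonds have made 58% of their change in bond order on average at the transition state. The charges on the two hydrogens come out as a charge of 0.11 e on H2 and a charge of 0.23 e on H6.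

Now the energies, with the convention stated once: unless something else is named, an energy here is an electronic energy at B3LYP-D3/TZVP in the gas phase, and a barrier is counted from the reactant as the data set optimised it on its own. The RGD1 data set gives the energies, at B3LYP-D3/TZVP; ours, on the set's geometries, are the bond orders and charges, at B3LYP-D3(BJ)/def2-SVP; the set assigned the saddle point to this reaction with a trained classifier, and it reports no path followed from it at a DFT level. The calculation gives a 96.8 kcal/mol barrier in electronic energy at B3LYP-D3/TZVP in the gas phase (above the reactant as the data set optimised it on its own). For the two sides against each other it gives a reaction energy in electronic energy at B3LYP-D3/TZVP in the gas phase (between the molecules of the two sides, each as the data set optimised it on its own) that comes to 17.4 kcal/mol. At this level the calculation puts the step uphill of the rough balance of gain and cost that was forecast. For the way back it gives a reverse barrier in electronic energy at B3LYP-D3/TZVP in the gas phase (above the product as the data set optimised it on its own) that comes to 79.4 kcal/mol.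

The verdicts, item by item. On the position of the saddle point: the blind forecast that the transition state would be central holds: the saddle point is central. On the bond that forms at the cyano carbon: the blind forecast of 1.50 Å for C7-H2 at the transition state came out 0.19 Å too long. On the bond that breaks at the amino nitrogen: the forecast of 1.30 Å for N6-H6 came out 0.20 Å too short. On the height: the blind forecast of 48.0 kcal/mol for the barrier in electronic energy at B3LYP-D3/TZVP in the gas phase (above the reactant as the data set optimised it on its own) came out 48.8 kcal/mol too low.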